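`C[C:6]1=[CH:2][C@H:3]2[C:5](=O)[O:1][C@@H:4]1[CH:9]=[C:7]2c1ccco1>>C[c:6]1[cH:2][cH:3][c:7](-c2ccco2)[cH:9][cH:4]1.O=[C:5]=[O:1]`

`C[C:6]1=[CH:2][C@H:3]2[C:5](=O)[O:1][C@@H:4]1[CH:9]=[C:7]2C(F)(F)F>>C[c:6]1[cH:2][cH:3][c:7](C(F)(F)F)[cH:9][cH:4]1.O=[C:5]=[O:1]`

The two reactions shown share their class: either one, taken from left to right as drawn, is a retro-Diels-Alder loss of carbon dioxide from the bicyclic adduct of a 2-pyrone and an alkyne.

The two structures differ in one group: C7 bears a 2-furyl group in the 2-furyl member and a trifluoromethyl group in the trifluoromethyl member. On the left-hand side of each reaction stands one molecule, a bicycle with C3 and C4 as bridgeheads, joined by three two-atom bridges: C2-C6, C7-C9 and O1-C5, with a carbonyl oxygen on C5. On the right-hand side stand two molecules: carbon dioxide, made up of C5, O1 and the carbonyl oxygen, and a benzene ring of C2, C3, C7, C9, C4 and C6, with a methyl group on C6 and the varied group on C7. C3-C5 and C4-O1 are the two bonds that break. The right-hand side joins no pair of atoms that is unjoined on the left-hand side. O1-C5 rises to a double bond. C3-C2, C3-C7, C6-C4 and C4-C9, single bonds on the left-hand side, gain double-bond character, and C2-C6 and C7-C9, double bonds on the left-hand side, are bonds of the benzene ring on the right-hand side. On the left-hand side the varied group stands on C7, an end of the C7-C9 double bond and the neighbour of C3, which loses C3-C5; C4, which loses C4-O1, lies two bonds from C7 through C9. On the right-hand side the group stands on the ring carbon C7, between C3 and C9 and opposite C6.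

Reactants and products keep their gas-phase structures, and the solvent model is applied to these in a single-point calculation; a reaction energy is, for both members, the difference between the separate, relaxed molecules of the two sides, left-hand side subtracted from right-hand side; lower means further towards the negative; at 1.0 kcal/mol or less apart, two reaction energies are too close to call; the reaction energies compared are electronic ones, from the single level B3LYP-D3(BJ)/def2-SVP. Taken in the gas phase, the reaction energy is -44.4 kcal/mol in the 2-furyl member's case and -47.0 kcal/mol in the trifluoromethyl member's: a difference of 2.6 kcal/mol, and the trifluoromethyl member lies lower. The reaction energies in a conductor-like polarizable continuum model of toluene are -42.7 kcal/mol (the 2-furyl member) and -45.3 kcal/mol (the trifluoromethyl member); the difference comes to 2.6 kcal/mol, and the lower value belongs to the trifluoromethyl member. Run the trifluoromethyl member's reaction forwards and the 2-furyl member's backwards, on paper: the energy of that exchange is the trifluoromethyl member's reaction energy less the 2-furyl member's. The step from the gas phase to the conductor-like model of toluene changes the reaction energy of the 2-furyl member by +1.7 kcal/mol and that of the trifluoromethyl member by +1.7 kcal/mol: the difference stays at -2.6 kcal/mol, the same to the tenth. For this class the count runs over 326 pairs, which draw on 245 reactions: a reaction energy shifts by 1.6 kcal/mol in the median, a difference by 0.1 kcal/mol (sizes only); eight in ten differences change by 0.3 kcal/mol at most; for the 247 pairs that can be ranked in the gas phase, the ranking in the conductor-like model of toluene is the same in 239, reversed in none and too close to call in 8; that count includes this pair. For a pair of the class that was not counted, take the difference as it stands in the gas phase and use that value in the conductor-like model of toluene: eight pairs out of ten stay within 0.3 kcal/mol; of the 247 ranked pairs the ranking survives in 239; for a single reaction energy the median shift is 1.6 kcal/mol, two times the difference's 0.1 kcal/mol or more; agreement between the two settings is counted; the accuracy of the continuum model is a separate matter. The rule holds exactly here: the difference is the same to the tenth at both settings; the ranking is the same both times: the trifluoromethyl member lies lower in the gas phase and in the conductor-like model of toluene.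

How often such an estimate holds was counted on some computed cases of the class; for further cases it may hold less often.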